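`C[C@@H:9]1[CH:8]=[C:2](C2OCCO2)[CH2:3][S:7]1(=O)=O`

The bonds to track, made or broken, are C9-S7, C3-S7, C9-C8, C2-C3 and C8-C2, in this step: `C[C@@H:9]1[CH:8]=[C:2](C2OCCO2)[CH2:3][S:7]1(=O)=O>>C/[CH:9]=[CH:8]\[C:2](C1OCCO1)=[CH2:3].O=[S:7]=O`. The step drawn here, read from left to right, is a cheletropic loss of sulfur dioxide from a 3-sulfolene to a diene. The left side is one molecule, `C[C@@H:9]1[CH:8]=[C:2](C2OCCO2)[CH2:3][S:7]1(=O)=O`, with a five-membered ring of S7, C3, C2, C8 and C9. S7 is a sulfone sulfur with two oxo oxygens, bonded in the ring to C3 and C9. C8 and C2 share the ring's double bond. C3 is a methylene carbon. C9 carries one hydrogen and a methyl group and is a stereocentre as drawn. C2 bears a dioxolane ring through that ring's acetal carbon, the carbon between its two oxygens. The right side is two molecules, the diene `[CH2:3]=[C:2](/[CH:8]=[CH:9]\C)C1OCCO1` and sulfur dioxide `O=[S:7]=O`. C9-S7 breaks and C3-S7 breaks, and S7 leaves with both of its oxygens. No new pair of atoms ends up bonded. C9-C8 rises to a double bond, C2-C3 rises to a double bond, and C8-C2 drops to a single bond. C3 is now a methylene end of the diene. The C9-C8 double bond is drawn cis, with the methyl group on C9 and C2 on the same side, and C9 is a stereocentre on the left side alone. By reaction energy is meant the difference between the separate, relaxed molecules of the two sides; the geometries come from B3LYP-D3(BJ)/def2-SVP and stay the same at both levels; all energies are electronic energies in the gas phase. At M06-2X/def2-TZVP this step's reaction energy is 21.4 kcal/mol; at ωB97M-V/def2-TZVP it is 22.5 kcal/mol; that is a shift of +1.1 kcal/mol. Within the class, over 493 counted steps, the shift has a median of +0.8 kcal/mol, eight of ten from +0.4 kcal/mol to +1.5 kcal/mol; among those counted, this step lies inside that span. For a further step in this class, the estimate of the reaction energy at ωB97M-V/def2-TZVP is the value at M06-2X/def2-TZVP plus 0.8 kcal/mol; 0.7 kcal/mol is the margin (how far that span reaches from its median); that margin is on the change of level alone. On this step: 21.4 kcal/mol plus 0.8 kcal/mol gives 22.2 kcal/mol; the value computed at ωB97M-V/def2-TZVP is 22.5 kcal/mol; the two values lie 0.3 kcal/mol apart, inside the margin.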